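`c1ccc([C:5](c2ccccc2)=[O+:1][O-:9])cc1.[NH3:4]`

Bonds to sort out in this step: C5-N4, O9-H4 and N4-H4, all read off `c1ccc([C:5](c2ccccc2)=[O+:1][O-:9])cc1.[NH3:4]>>c1ccc([C:5](c2ccccc2)([O:1][OH:9])[NH2:4])cc1`. As drawn, from left to right, this step is an addition of an N-H bond across a carbonyl oxide. Left side first, two molecules. `[O-:9][O+:1]=[C:5](c1ccccc1)c1ccccc1` is the carbonyl oxide, with C5 as its carbon, O1 as the central oxygen and O9 as the terminal one. C5 carries two phenyl rings and is joined to O1 by a double bond. The drawing puts a formal plus charge on O1 and a formal minus charge on O9. `[NH3:4]` is ammonia: N4 holds three hydrogens, and H4 is the one that takes part. Right side, one molecule: `[NH2:4][C:5]([O:1][OH:9])(c1ccccc1)c1ccccc1`, which has no formal charges at all. Every atom of the two reactants stands in it, and nothing is lost. C5-N4 is the new bond that joins the two molecules, between the carbonyl carbon and the ammonia nitrogen. This gives C5 four substituents, where the carbonyl oxide had three. N4-H4 breaks, which leaves N4 as an amino group with two hydrogens. O9-H4 forms from that same hydrogen, and O9 is then the end of a hydroperoxide group. C5-O1 drops to a single bond, with O1 now the inner oxygen of that group and the link from it to C5. The amino group and the hydroperoxide group share C5 on the product side. The class is one in which two molecules become one; geometries, harmonic frequencies and energies are all computed at B3LYP-D3(BJ)/def2-SVP in the gas phase; the two reaction energies told here are taken between the separate, relaxed molecules of the two sides, as the product side's energy less the reactant side's; 298.15 K, every species an ideal gas at 1 atm; the entropy term means minus the temperature times the entropy of the product side less that of the reactant side, so lost entropy shows as a plus. In electronic energy the reaction energy is -40.1 kcal/mol, in free energy -26.3 kcal/mol: this step's correction comes to +13.8 kcal/mol. By itself the entropy term is +11.2 kcal/mol: of two molecules' translation and rotation only one molecule's is left in the product; beside the entropy term stands +2.6 kcal/mol of zero-point energy and thermal enthalpy. Across all classes, over 30,148 computed steps in which two molecules become one (none larger than 28 non-hydrogen atoms), the corrections centre on a median of +18.1 kcal/mol, with four in five between +16.0 kcal/mol and +19.8 kcal/mol; a step of an unknown class can go by the rule by the count of molecules: add 18.1 kcal/mol to its electronic reaction energy, with a margin of 2.1 kcal/mol. That count is mostly of cycloadditions, though, and a whole class of any kind can lie outside its margin, often at about 15 kcal/mol. In this one class 41 steps are counted: median correction +15.8 kcal/mol, four fifths of them between +13.9 kcal/mol and +17.2 kcal/mol; the step told here stands under that range. The class's rule gives a further step's reaction energy in free energy as its electronic reaction energy plus 15.8 kcal/mol, and its margin is 1.9 kcal/mol, that range's farthest reach from its median, which covers at least four in five of the counted steps; it is the correction's spread that the margin measures: how accurate the reaction energy is at this level is another matter. For this step the count of molecules alone leads to -22.0 kcal/mol, the calculation to -26.3 kcal/mol: a gap of 4.3 kcal/mol, outside the count's margin of 2.1 kcal/mol. The class's rule on this step: -40.1 kcal/mol plus 15.8 kcal/mol gives -24.3 kcal/mol, which lies 2.0 kcal/mol from the computed -26.3 kcal/mol, outside the class's margin of 1.9 kcal/mol; here the class's rule comes nearer.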